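`c1ccc([CH:2]=[N+:8]=[N-:6])cc1.FC(F)(F)[C:5]#[CH:9]`

The bonds change within a ring of five atoms: C2, N8 and N6 of the diazo compound `c1ccc([CH:2]=[N+:8]=[N-:6])cc1` and C5 and C9 of the alkyne `FC(F)(F)[C:5]#[CH:9]`. In the diazo compound C2 carries the phenyl group and one hydrogen and is joined to N8, which bears the formal positive charge. N8 is joined in turn to the terminal N6, which bears the formal negative charge. In the alkyne C5 carries the trifluoromethyl group, and C9 is the end with the hydrogen. The product `FC(F)(F)[C:5]1=[CH:9][N:6]=[N:8][C@@H:2]1c1ccccc1` is a ring of five members. In it C2 is bonded to C5 and N6 is bonded to C9. The phenyl group on C2 and the trifluoromethyl group on C5 therefore stand on neighbouring ring atoms.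

Read from the drawn structures, two bonds form: C2-C5 forms and N6-C9 forms. C2-N8 drops to a single bond. The triple bond C5-C9 drops to a double bond. No bond breaks outright.

Several questions remain open once the structures have been read. How high is the barrier? Where on the path does the transition state lie? How far have the two new bonds come there, and does one of them stand ahead of the other? Do the bonds change in one stage or in several?

Two conventions come before any number. For the energies, what follows is electronic energy at B3LYP-D3(BJ)/def2-SVP in the gas phase wherever nothing else is named, with each barrier counted from the complex of the two partners. For the bonds, by bond order is meant the Wiberg bond order in the IAO basis, by charge the IAO charge.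

The path is followed from the reactant end, and the thing to look at is the pair of gaps that have to close, from C2 to C5 and from N6 to C9. As to the number of stages, along the path the bonds change in one stage. The top of the energy profile is the point to examine for those two gaps: at 34% of the stretch of the path in which the bonds change the electronic energy at B3LYP-D3(BJ)/def2-SVP in the gas phase is 12.9 kcal/mol above the complex of the two partners, with C2-C5 at 2.27 Å (bond order 0.27), N6-C9 at 2.29 Å (0.27). As to the place of the saddle point, the transition state comes at 34% of the stretch of the path in which the bonds change. On the matter of its position, judged by how far the bond changes have come, the transition state is early. Comparison of the two new bonds gives a plain result: at the transition state, C2-C5 and N6-C9 are about equally far along.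

The climb to this point is a 12.9 kcal/mol barrier in electronic energy above the complex of the two partners at B3LYP-D3(BJ)/def2-SVP in the gas phase. A single-point energy on the same geometry yields a 14.8 kcal/mol barrier in electronic energy above the complex of the two partners at ωB97M-V/def2-TZVP//B3LYP-D3(BJ)/def2-SVP in the gas phase.

Beyond the saddle point the same two distances remain the quantities to follow, now toward the lengths they have in the closed ring. The progress of each new bond has its own mark on the path. By the computed bond orders, C2-C5 is half changed at 50% of the stretch of the path in which the bonds change, and N6-C9 is half changed at 56% of that stretch.

What is left is the product end of the stretch, where the ring of C2, C5, C9, N6 and N8 is closed and the energy of the ring closure can be read beside the two bond lengths: at 97% of the stretch of the path in which the bonds change the electronic energy at B3LYP-D3(BJ)/def2-SVP in the gas phase is 37.1 kcal/mol below the complex of the two partners, with C2-C5 at 1.57 Å (bond order 0.95), N6-C9 at 1.56 Å (1.00).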